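The question is how high the barrier of this cycloaddition stands and what its transition state looks like. The forecaster could see the two structures, the bonds that change, the level of theory and the medium; it could see no number of the calculation.

Partner A is `[CH2:4]=[CH:5]/[CH:1]=[CH:9]/C(F)(F)F`, which bears C1, C4, C5 and C9, and partner B is `O=C1[CH:7]=[CH:2]C(=O)N1C1CC1`, which bears C2 and C7. Partner A is an open chain of four carbons, with C1-C9 and C4-C5 drawn as double bonds. The trifluoromethyl group stands on C9, and C4 is a methylene end. Partner B is a five-membered imide ring with a cyclopropyl group on nitrogen, and its alkene carbons C2 and C7 are each joined to a carbonyl carbon. Two bonds form, C4-C7 and C9-C2, and the product holds a new ring of six carbons. C1-C5 rises to a double bond. C4-C5, C1-C9 and C7-C2 each drops to a single bond.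

The forecaster reasoned that the trifluoromethyl group would pull electrons out of partner A and deactivate it toward an electron-poor partner B. The forecaster expected a barrier noticeably above that of the same reaction without the group. The forecaster argued that C9 should stand further from C2 than the unsubstituted C4 from C7. The forecaster inferred a central transition state from the lengths it pictured for the two forming bonds.

The answer takes the geometry, then the bond orders, then the energies. The optimised endo transition state holds the reacting atoms in a ring of six atoms and has a single imaginary frequency of 425i cm-1. The path runs in one stage. C4-C7 makes up 60% of the stretching of the two forming bonds in the imaginary mode, and C9-C2 makes up 40% of the stretching of the two forming bonds in the imaginary mode.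

The distance at each forming bond is the next thing to read. The bond at the methylene end shows a C4-C7 distance of 2.22 Å at the transition state. The forecast of 2.20 Å for C4-C7 is 0.02 Å shorter than the calculated value and counts as a hit. At the trifluoromethyl end the optimised structure has a C9-C2 distance of 2.32 Å. The forecast of 2.38 Å for C9-C2 is 0.06 Å longer than the calculated value and counts as a hit. In the closed ring the calculation has a C4-C7 distance of 1.54 Å at the product end of the path and a C9-C2 distance of 1.55 Å.

The bond orders are of Wiberg's kind, in the IAO basis, at B3LYP-D3(BJ)/def2-SVP. With these, how far have the bonds come? The forming bonds stand with a C4-C7 bond order of 0.35 at the transition state and a C9-C2 bond order of 0.30. In the four-carbon chain of partner A the computed values are a C5-C1 bond order of 1.37, a C4-C5 bond order of 1.50 and a C1-C9 bond order of 1.49. The ring of partner B contributes a C7-C2 bond order of 1.47. C4-C7 has covered 35% of the way to its product bond order, and C9-C2 has covered 30% of the way to its product bond order. The two forming bonds have made 33% of their change in bond order on average. C4-C7 and C9-C2 are about equally far along at the transition state, with a synchronicity of 0.93 at the transition state. The blind forecast that the transition state would be central does not hold: the transition state is early.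

The height of the barrier remains. What follows is enthalpy at ωB97M-V/def2-TZVP on geometries from B3LYP-D3(BJ)/def2-SVP in the gas phase wherever nothing else is named, with each barrier counted from the separated molecules. Partner A brings the HOMO of partner A at -7.2 eV at B3LYP-D3(BJ)/def2-SVP and the LUMO of partner A at -1.8 eV at B3LYP-D3(BJ)/def2-SVP. Partner B brings the HOMO of partner B at -7.1 eV at B3LYP-D3(BJ)/def2-SVP and the LUMO of partner B at -2.8 eV at B3LYP-D3(BJ)/def2-SVP. The gap from the HOMO of partner B to the LUMO of partner A at B3LYP-D3(BJ)/def2-SVP, 5.3 eV, is larger than the gap from the HOMO of partner A to the LUMO of partner B at B3LYP-D3(BJ)/def2-SVP, 4.3 eV. Over the whole step the calculation gives a reaction energy of -44.1 kcal/mol in enthalpy between the separate, relaxed molecules of the two sides at ωB97M-V/def2-TZVP//B3LYP-D3(BJ)/def2-SVP in the gas phase.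

The energy of the saddle point divides into the distortion of each partner and the interaction between them. The 18.4 kcal/mol of electronic energy to distort partner A, the 8.3 kcal/mol of electronic energy to distort partner B and the electronic interaction energy of -21.2 kcal/mol between them add up to the barrier of 5.5 kcal/mol in electronic energy above the separated molecules at B3LYP-D3(BJ)/def2-SVP in the gas phase. The answer to the question is a barrier in enthalpy above the separated molecules at ωB97M-V/def2-TZVP//B3LYP-D3(BJ)/def2-SVP in the gas phase that comes to 14.2 kcal/mol. The blind forecast of 19.0 kcal/mol for the barrier in enthalpy above the separated molecules at ωB97M-V/def2-TZVP//B3LYP-D3(BJ)/def2-SVP in the gas phase lies 4.8 kcal/mol over the calculated value.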